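Start with what hangs on the reacting atoms. The nitrone `C1CC1[N+:6](=[CH2:3])[O-:2]` carries a cyclopropyl group on its nitrogen N6, joined through a ring carbon that bears one hydrogen; N6 also holds the methylene carbon C3 and the oxygen O2. The imine `COC[N:9]=[CH2:1]` carries a methoxymethyl group on its nitrogen N9, and its other end is the methylene carbon C1. The methylene carbon of that group is bonded to N9 and to an ether oxygen, which bears a methyl group. The product side holds one molecule, `COC[N:9]1[O:2][N:6](C2CC2)[CH2:3][CH2:1]1`.

As drawn, from left to right, this step is a 1,3-dipolar cycloaddition of a nitrone to an imine. This way round is one of two ways in which these two partners could add; calculation alone does not settle which way such partners take in an experiment.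

The nitrone brings the three atoms O2, N6 and C3 to the new ring, and the imine brings the two atoms C1 and N9. Two bonds form: C3-C1 joins the two methylene carbons, and O2-N9 joins the nitrone oxygen to the imine nitrogen. C3-N6 drops to a single bond, and C1-N9 drops to a single bond. The formal charges of the nitrone, positive on N6 and negative on O2, are gone on the product side. The product contains a saturated five-membered ring made of one oxygen, two nitrogens and two carbons. O2 now has a nitrogen on each side, N6 and N9.

The comparison is of electronic energies in the gas phase; reaction energies are differences between the separate, relaxed molecules of the two sides; both levels are run on one set of geometries, from B3LYP-D3(BJ)/def2-SVP. The reaction energy of this step is -1.1 kcal/mol at B3LYP-D3(BJ)/def2-SVP, 5.4 kcal/mol at B3LYP-D3(BJ)/def2-TZVP; that is a shift of +6.5 kcal/mol; the two levels give the reaction energy opposite signs. Over 73 counted steps of this class, the median shift is +7.7 kcal/mol and eight of ten fall between +6.9 kcal/mol and +9.6 kcal/mol; this step, not one of those counted, lies under that span. For a further step of this class, the estimate of the reaction energy at B3LYP-D3(BJ)/def2-TZVP is the value at B3LYP-D3(BJ)/def2-SVP plus 7.7 kcal/mol; the margin is 1.9 kcal/mol, that span's farthest reach from its median; the margin tells how well the one level can stand in for the other in this class, not how accurate either is. For this step the rule yields -1.1 kcal/mol plus 7.7 kcal/mol, that is 6.6 kcal/mol; the calculation at B3LYP-D3(BJ)/def2-TZVP has 5.4 kcal/mol, 1.2 kcal/mol away, inside the margin; since the margin is the span's longer side, a step beyond the end nearer the median can still lie inside it. On the same geometries the more reliable ωB97M-V/def2-TZVP gives this step a reaction energy of -3.4 kcal/mol. Whether the step is uphill or downhill therefore depends on the level.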